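In `COC(=O)[N-:5][N+:4](C)=[CH2:8].C[C:6]#[C:3]c1ncco1>>COC(=O)[N:5]1[N:4](C)[CH2:8][C:3](c2ncco2)=[C:6]1C`, two new bonds have to be made, C8-C3 and N5-C6, and the drawing shows no bond that has to be broken outright. Two further bonds change as drawn: C8-N4 drops to a single bond, and C3-C6, a triple bond in the reactant, stands as a double bond in the product. In `[CH2:8]=[N+:4](C)[N-:5]C(=O)OC`, N4 carries the positive formal charge and bears a methyl group and the methylene carbon C8, while N5 carries the negative formal charge and bears a methoxycarbonyl group. In `C[C:6]#[C:3]c1ncco1`, C3 bears the oxazole ring and C6 bears a methyl group. The methylene carbon therefore joins the carbon with the oxazole ring, and the anionic nitrogen joins the carbon with the methyl group. The product holds a five-membered ring of N5, N4, C8, C3 and C6, and its drawing has no formal charges.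

As drawn, from left to right, this step is a 1,3-dipolar cycloaddition of an azomethine imine to an alkyne.

The saddle point of this step and the minima on both sides were optimised at B3LYP-D3(BJ)/def2-SVP in the gas phase, and each other level enters as a single point on those geometries. How high is the barrier at the level of the geometries themselves? What reaction energy separates the two ends of the path? And by how much does each number differ from one level to the next? The discussion stays with this one saddle point and the minima beside it, and it ranks none of the levels.

Unless the sentence names something else, read every energy as electronic energy at B3LYP-D3(BJ)/def2-SVP in the gas phase and every barrier as measured from the complex of the two partners. For the passage from the complex to the saddle point, the calculation gives a 10.5 kcal/mol barrier above the complex of the two partners, in electronic energy at B3LYP-D3(BJ)/def2-SVP in the gas phase. Across the whole step it finds a -58.3 kcal/mol reaction energy between the minima at the two ends of the path, in electronic energy at B3LYP-D3(BJ)/def2-SVP in the gas phase.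

The first single point uses B3LYP/6-31G(d). For the saddle point, this calculation has a 12.3 kcal/mol barrier above the complex of the two partners, in electronic energy at B3LYP/6-31G(d)//B3LYP-D3(BJ)/def2-SVP in the gas phase. The two ends of the path stand apart by a -55.1 kcal/mol reaction energy between the minima at the two ends of the path, in electronic energy at B3LYP/6-31G(d)//B3LYP-D3(BJ)/def2-SVP in the gas phase. In electronic energy in the gas phase, the change from B3LYP-D3(BJ)/def2-SVP to B3LYP/6-31G(d)//B3LYP-D3(BJ)/def2-SVP raises the barrier, counted from the complex of the two partners, by 1.8 kcal/mol.

The second single point uses PBE0-D3(BJ)/def2-SVP. Here the saddle point carries an 8.9 kcal/mol barrier above the complex of the two partners, in electronic energy at PBE0-D3(BJ)/def2-SVP//B3LYP-D3(BJ)/def2-SVP in the gas phase. The step as a whole comes with a -68.1 kcal/mol reaction energy between the minima at the two ends of the path, in electronic energy at PBE0-D3(BJ)/def2-SVP//B3LYP-D3(BJ)/def2-SVP in the gas phase. In electronic energy in the gas phase, the change from B3LYP-D3(BJ)/def2-SVP to PBE0-D3(BJ)/def2-SVP//B3LYP-D3(BJ)/def2-SVP lowers the barrier, counted from the complex of the two partners, by 1.6 kcal/mol.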